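Groups on the reacting atoms first, reading off `CC=[C:2]=[O:8].C[C:4](F)=[C:6]=O>>C/C=[C:2]1/[O:8][C:6](=O)[C@:4]1(C)F`: C4 carries a fluorine and a methyl group, and the carbon next to C2 carries a methyl group and a hydrogen.

As drawn, from left to right, this step is a [2+2] cycloaddition of two ketenes to a 4-alkylidene beta-lactone (the diketene type).

Left side, two ketenes. `CC=[C:2]=[O:8]` is methylketene, with C2 as its central carbon and O8 as its oxygen. `C[C:4](F)=[C:6]=O` is the fluorinated partner, with C4 as its substituted end and C6 as its central carbon. Right side, one molecule: `C/C=C1/OC(=O)[C@]1(C)F`, with a four-membered ring holding one oxygen and three carbons.

Two bonds form, C4-C2 and C6-O8. C4-C6 drops to a single bond, and C2-O8 drops to a single bond. O8 was the terminal atom of its ketene and now lies in the ring, bridging C2 and C6. C4 ends with four single bonds, one of them the new link to C2. The drawing gives one configuration at C4 and one geometry at the double bond outside the ring.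

A single level serves throughout, B3LYP-D3(BJ)/def2-SVP in the gas phase, for geometries and harmonic frequencies too; for both reaction energies the reactant side's energy is taken off the product side's: a difference between the separate, relaxed molecules of the two sides; throughout this class two molecules become one; free energies are for ideal gases at 298.15 K, each species at 1 atm. This step's reaction energy: -41.5 kcal/mol in electronic energy, -24.0 kcal/mol in free energy; the correction is +17.5 kcal/mol. Two molecules end as one, so free motion has turned into vibration: the entropy term alone comes to +14.6 kcal/mol; zero-point energy and thermal enthalpy make up the other +2.9 kcal/mol of the correction. Over 22,021 computed steps of every class in which two molecules become one (up to 28 non-hydrogen atoms), the median of the corrections is +18.1 kcal/mol and four in five fall between +16.1 kcal/mol and +19.7 kcal/mol; where no class is known, add 18.1 kcal/mol to the electronic reaction energy and keep a margin of 2.0 kcal/mol. That count is mostly of cycloadditions, though, and a whole class of any kind can lie outside its margin, often at about 15 kcal/mol. In this one class 134 steps are counted: median correction +17.4 kcal/mol, four fifths of them between +16.9 kcal/mol and +18.1 kcal/mol; this step lies inside that range. The reaction energy in free energy of a further step of this class is estimated by its electronic reaction energy plus 17.4 kcal/mol, the margin being 0.7 kcal/mol, that range's farthest reach from its median; neither margin says how accurate a reaction energy is at this level: each measures the spread of the correction. This step by the coarser rule: -23.4 kcal/mol, against -24.0 kcal/mol from the calculation, a gap of 0.6 kcal/mol, inside that rule's margin of 2.0 kcal/mol. With the class known, -41.5 kcal/mol plus 17.4 kcal/mol comes to -24.1 kcal/mol, which leaves 0.1 kcal/mol to the computed -24.0 kcal/mol, inside the class's margin of 0.7 kcal/mol; on this step the class's rule is the closer of the two.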